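Note to self, so I keep this one straight. The forecaster could see the structures, the bonds that change, the level and the medium, and it could see no number of the calculation.

The step as drawn: `C(=C/c1cc(c(OC)c(c1)OC)OC)/c1ccc([c:8](c1)[O-:6])C#N.c1c([CH2:4][Br:1])ccc(F)c1>>COc1c(c(OC)cc(c1)/C=C\c1ccc([c:8](c1)[O:6][CH2:4]c1ccc(F)cc1)C#N)OC.[Br-:1]`

The step is an SN2 attack on an alkyl halide by an aryloxide.

The substrate `c1c(c[c:8]([O-:6])c(c1)C#N)/C=C\c1cc(c(c(c1)OC)OC)OC` carries its negative charge on O6, which sits on the ring carbon C8. The cyano group stands on the ring carbon next to C8. A carbon-carbon double bond joins this ring to a second ring with three methoxy groups. The fluorobenzyl bromide `[CH2:4](c1ccc(F)cc1)[Br:1]` has Br1 on the methylene carbon C4, and its fluorine stands para to that methylene group. O6-C4 forms and C4-Br1 breaks.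

The forecaster reasoned that O6 would attack C4 from the side opposite bromine, with bromide leaving in the same single step. It thought that the cyano group would spread the charge of the oxygen into the ring, and that this should make a weaker nucleophile and raise the barrier. Against that, the forecaster argued that the benzylic carbon would be a good electrophile and that bromide would be a good leaving group. It reasoned that the ring next to C4 would help the transition state through overlap with the orbital at that carbon. The forecaster concluded with one figure for the barrier from these opposing points. It expected a fairly loose transition state, with C4-Br1 stretched and O6-C4 long. The forecaster guessed one length for each of the two bonds.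

Now the calculation.

OrbMol v2 (a neural network potential) produced structures and energies.

Barriers start from the partners' complex, as gas-phase electronic energy, where nothing else is named.

The height of the step comes next. The step costs a 16.6 kcal/mol barrier. The blind forecast of 13.0 kcal/mol for the barrier came out 3.6 kcal/mol too low. A single initial conformer lies behind the barrier.

One note for the bonds: charges and Wiberg bond orders are from GFN2-xTB. The saddle point carries an O6-C4 bond order of 0.28 at the transition state and a C4-Br1 bond order of 0.50. C8-O6 is drawn single on both sides of the reaction. Its computed value at the transition state comes to a C8-O6 bond order of 1.37.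

Across the two partners, the substrate has given up charge at the transition state, and the fluorobenzyl bromide has taken up charge at the transition state.

Now the lengths, with the bond to bromine up for inspection. The optimised structures have C4-Br1 at 1.98 Å in the path's first minimum and C4-Br1 at 2.44 Å at the saddle. The guess of 2.36 Å for C4-Br1 was 0.08 Å too short.

On the oxygen side, the computed geometries give O6-C4 of length 1.43 Å at the product end and O6-C4 at 2.11 Å at the saddle point. The forecast of 2.05 Å for O6-C4 proved 0.06 Å too short. The potential aims to copy ωB97M-V in def2-TZVPD.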